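`COc1ccc([C:3](COc2ccccc2Br)=[O:6])c(OC)c1.[MnH:1]<-1<-2(<-[P:8](C)(C)CC[NH:5]1CC[P:7]2(C)C)(<-[C-]#[O+])<-[C-]#[O+]`

Here is the step we talked about, my friend, starting from the organic partner. It is a ketone: C3 carries O6, a dimethoxyphenyl ring and a bromophenoxymethyl group, and it meets a manganese hydride at that carbonyl. The drawing reads `COc1ccc([C:3](COc2ccccc2Br)=[O:6])c(OC)c1.[MnH:1]<-1<-2(<-[P:8](C)(C)CC[NH:5]1CC[P:7]2(C)C)(<-[C-]#[O+])<-[C-]#[O+]>>COc1ccc([C@@H:3](COc2ccccc2Br)[O-:6])c(OC)c1.[Mn+:1]<-1<-2(<-[C-]#[O+])(<-[C-]#[O+])<-[P:8](C)(C)CC[NH:5]2CC[P:7]1(C)C`. The step is the shift of a hydride from a pincer complex of manganese to a carbonyl group, as far as the ion pair. The two drawn molecules form a single complex at the start. The origin of the geometries and energies is OrbMol v2, which is a neural network potential.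

Start with the metal. The ligands on Mn1 at the start include two carbon monoxide ligands and an amine pincer with two dimethylphosphino arms. Mn1 also holds H1, and the pincer reaches it through P7, P8 and N5, with H5 sitting on that nitrogen. Now take the atoms that move. As the drawing has it, C3-H1 forms while Mn1-H1 breaks. The methoxy groups and the bromine keep their bonds throughout, and in the final drawing the charges sit on O6 and Mn1, with C3 as a stereocentre. This is one step of the cycle, from a complex treated as already formed.

The drawing leaves a few things open. Which spin state does the metal take? All three points were treated with paired spins, as a singlet. What becomes of H5? H5 stays on N5, and at the end it holds O6 in an ion pair, and its own move was not followed. Does H1 part from Mn1 entirely? At the end H1 still bridges to Mn1, though the drawing shows no bond.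

For the shape, the walk goes straight to the middle. Bond lengths at the start and the end are left out, as too few were checked. How far has the hydride travelled at the crossing point? C3-H1 measures 1.67 Å at the top of the barrier, while Mn1-H1 measures 1.72 Å at the top of the barrier. At the top of the barrier the angle Mn1-H1-C3 comes to 146°. Has the pincer hydrogen begun to reach the carbonyl oxygen? O6···H5 stands at 1.92 Å at the top of the barrier, and N5-H5 is 1.03 Å at the top of the barrier. What does the carbonyl look like there? O6-C3 is 1.24 Å at the top of the barrier. Does the pincer keep its hold on the metal? Mn1-N5 is 2.14 Å at the top of the barrier, and Mn1-P8 is 2.24 Å at the top of the barrier. At the top of the barrier Mn1-P7 is 2.28 Å.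

Last come the energies, which answer what the transfer costs. OrbMol v2 aims to copy ωB97M-V/def2-TZVPD; a small network taught at that level on similar steps corrected the electronic energies. Electronic energies include no zero-point energy, and a hydrogen moves in this step. The scale is gas-phase electronic energy, from the starting minimum. The hydride shift from the metal to C3 carries an activation barrier of 8.9 kcal/mol. The start is one located arrangement of the partners, in one conformer, which need not be the lowest. The end lies 2.8 kcal/mol above the start. The ion pair then faces a barrier of 6.1 kcal/mol for the way back.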